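Let us put the two molecules on the board and simply read them: `c1cc([C:6]([CH:9]=[C:4]=[O:5])=[O:10])ccn1` and `C[C:7]#[CH:2]`. In the pyridine-bearing molecule, C6 carries the pyridine ring, joined through the ring carbon opposite the ring nitrogen. C6 is also double-bonded to O10 and single-bonded to C9. C9 carries one hydrogen and is double-bonded to C4, and C4 is double-bonded to O5. We therefore have a chain O10, C6, C9, C4, with an acyl group at one end and a ketene at the other. In the alkyne, a triple bond joins C7 and C2. C7 carries the methyl group and C2 carries a hydrogen.

The ends of the chain, O10 and C4, are the atoms that have to meet the alkyne, and the alkyne can offer its two carbons in two ways. One way is the substituted carbon at ketene carbon path, `c1cc([C:6]([CH:9]=[C:4]=[O:5])=[O:10])ccn1.C[C:7]#[CH:2]>>C[c:7]1[c:4](=[O:5])[cH:9][c:6](-c2ccncc2)[o:10][cH:2]1`: O10-C2 forms, C4-C7 forms, and the product is `Cc1coc(-c2ccncc2)cc1=O`. The other way is the substituted carbon at acyl oxygen path, `c1cc([C:6]([CH:9]=[C:4]=[O:5])=[O:10])ccn1.C[C:7]#[CH:2]>>C[c:7]1[o:10][c:6](-c2ccncc2)[cH:9][c:4](=[O:5])[cH:2]1`: O10-C7 forms, C4-C2 forms, and the product is `C[c:7]1[cH:2][c:4](=[O:5])[cH:9][c:6](-c2ccncc2)[o:10]1`. On both paths, C6-C9 gains double-bond character, O10-C6 and C4-C9 drop to single bonds, and C2-C7 drops from a triple to a double bond. The two paths differ in which alkyne carbon goes to which end of the chain.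

What would a forecaster expect from these structures alone? The forecaster reasoned that C4 would be strongly electrophilic and that O10 would be the nucleophilic end of the chain. The forecaster reasoned that the methyl group would push electron density toward C2, and that C7 would be better able to take the oxygen. The forecaster argued that C2 meeting C4 and C7 meeting O10 would be the polarity-matched arrangement. It reasoned that a bond from C2 to C4 would also keep the methyl group away from the ketene terminus. The forecaster expected that the substituted carbon at acyl oxygen path would have the lower barrier, and it thought that a figure could be put on the gap between the two.

Unless something else is named, an energy here is an electronic energy at ωB97M-V/def2-TZVP on geometries from B3LYP-D3(BJ)/def2-SVP in the gas phase, and a barrier is counted from the separated molecules. The blind forecast that the substituted carbon at acyl oxygen path would have the lower barrier holds: the barrier in electronic energy above the separated molecules at ωB97M-V/def2-TZVP//B3LYP-D3(BJ)/def2-SVP in the gas phase on the substituted carbon at acyl oxygen path, 19.2 kcal/mol, is lower than that on the substituted carbon at ketene carbon path, 24.2 kcal/mol. For the size of the gap, the blind forecast of 3.0 kcal/mol for the gap by which the substituted carbon at acyl oxygen path would lie below the other, both barriers taken in electronic energy above the separated molecules at ωB97M-V/def2-TZVP//B3LYP-D3(BJ)/def2-SVP in the gas phase, came out 2.0 kcal/mol too small, which counts as a hit.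

Now we walk each path to its saddle point and ask how far the new bonds have come. Bond orders are Wiberg bond orders in the IAO basis, at B3LYP-D3(BJ)/def2-SVP. We begin with the pair that puts the methyl-bearing carbon on C4: O10-C2 has covered 17% of the way to its product bond order at the transition state of the substituted carbon at ketene carbon path, and C4-C7 has covered 32% of the way to its product bond order. Then comes the pair that puts the same carbon on O10: O10-C7 has covered 10% of the way to its product bond order at the transition state of the substituted carbon at acyl oxygen path, and C4-C2 has covered 37% of the way to its product bond order.

Back to the energies of the two saddle points. Setting the paths against each other, the substituted carbon at acyl oxygen path is favoured over the substituted carbon at ketene carbon path, of the paths computed. In figures, the barrier in electronic energy above the separated molecules at ωB97M-V/def2-TZVP//B3LYP-D3(BJ)/def2-SVP in the gas phase of the substituted carbon at acyl oxygen path lies 5.0 kcal/mol below that of the substituted carbon at ketene carbon path.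

What sets the two saddle points apart? We take the bonds one pair at a time. At the transition state of the substituted carbon at ketene carbon path, C4-C7 is further along than O10-C2. C4-C2 is further along than O10-C7 at the transition state of the substituted carbon at acyl oxygen path. Taking each pair as a unit, the mean share of their change in bond order that the two forming bonds have made at the transition state of the substituted carbon at ketene carbon path, 24%, and that at the transition state of the substituted carbon at acyl oxygen path, 24%, are about the same. The transition state is early in both paths. How evenly do the two new bonds share the work? The synchronicity at the transition state of the substituted carbon at ketene carbon path, 0.69, is larger than that at the transition state of the substituted carbon at acyl oxygen path, 0.44.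

And the products? The reaction energy in electronic energy between the separate, relaxed molecules of the two sides at ωB97M-V/def2-TZVP//B3LYP-D3(BJ)/def2-SVP in the gas phase on the substituted carbon at ketene carbon path, -56.1 kcal/mol, is higher than that on the substituted carbon at acyl oxygen path, -58.1 kcal/mol. Last on the board goes the pair of barriers from the geometry optimisation itself: the barrier in electronic energy above the separated molecules at B3LYP-D3(BJ)/def2-SVP in the gas phase on the substituted carbon at acyl oxygen path, 11.6 kcal/mol, is lower than that on the substituted carbon at ketene carbon path, 16.0 kcal/mol.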